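Read the groups off the drawing: `O=[C:1]=[CH:3]Cl.CC(C)[CH:5]=[C:9]=O>>CC(C)[C@H:5]1[C:1](=O)[C@H:3](Cl)[C:9]1=O` has a chlorine and a hydrogen on C3, an isopropyl group and a hydrogen on C5, and on each of C1 and C9 a doubly bonded oxygen and no hydrogen. As drawn, from left to right, this step is a [2+2] cycloaddition of two ketenes to a cyclobutane-1,3-dione. The left-hand molecule is chloroketene. Its C1 carries two double bonds, one to oxygen and one to C3, and C3 carries the chlorine and the hydrogen. The right-hand molecule is isopropylketene. Its C9 carries two double bonds, one to oxygen and one to C5, and C5 carries the hydrogen and the isopropyl group, joined through the group's central carbon, which bears two methyl groups and a hydrogen of its own. Each molecule brings a chain of three atoms, oxygen, carbon, carbon, with one group besides hydrogen on its outer carbon. Two bonds form, and each joins the two molecules. C3-C9 forms between the chlorine-bearing carbon of chloroketene and the oxygen-bearing carbon of isopropylketene. C1-C5 forms between the oxygen-bearing carbon of chloroketene and the isopropyl-bearing carbon of isopropylketene. The pairing runs crosswise: each new bond links the substituted end of one molecule to the oxygen-bearing carbon of the other. C3-C1 drops to a single bond, and C5-C9 drops to a single bond. The bonds to chlorine, to hydrogen and to the isopropyl group stand outside the changes, and each oxygen stays doubly bonded to its carbon. What is new in `CC(C)[C@H:5]1[C:1](=O)[C@H:3](Cl)[C:9]1=O` is a four-membered ring of carbon atoms, running C5, C1, C3, C9, in which carbonyl carbons alternate with substituted carbons, and a set configuration is drawn at C3 and at C5. B3LYP-D3(BJ)/def2-SVP, gas phase, for energies, geometries and harmonic frequencies alike; in this class two molecules meet at the saddle point, and both barriers count from the separated molecules. The energy that vibrations keep at absolute zero, the zero-point energy, differs between starting point and saddle point: that difference is added. The barrier goes from 17.3 kcal/mol in electronic energy to 18.1 kcal/mol with zero-point energy: by +0.8 kcal/mol. 99 reactions counted for the class: a median correction of +1.2 kcal/mol, four in five between +0.7 kcal/mol and +1.7 kcal/mol. A margin of 0.5 kcal/mol around the electronic barrier plus 1.2 kcal/mol took in at least four in five of these reactions: keep it for a further reaction. Here: 17.3 kcal/mol plus 1.2 kcal/mol makes 18.5 kcal/mol, against 18.1 kcal/mol computed: 0.4 kcal/mol apart, inside the margin.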